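`FC(F)[C@@:9]12O[C@@H:7]([CH:6]=[CH:3]1)[C:8](C(F)(F)F)=[C:4]2C(F)(F)F>>FC(F)[c:9]1o[cH:7][c:8](C(F)(F)F)[c:4]1C(F)(F)F.[CH:3]#[CH:6]`

`FC(F)(F)[C:8]1=[C:4](C(F)(F)F)[C@:9]2(c3ccc(Br)cc3)O[C@H:7]1[CH:6]=[CH:3]2>>FC(F)(F)[c:8]1[c:4](C(F)(F)F)[c:9](-c2ccc(Br)cc2)o[cH:7]1.[CH:3]#[CH:6]`

The two reactions drawn here belong to one class: read from left to right, each is a retro-Diels-Alder loss of an alkyne from a 7-oxanorbornadiene to a furan.

Same in both: an oxygen-bridged bicycle whose two bridgehead carbons, C9 and C7, are joined through the bridging oxygen. One carbon path between the bridgeheads runs through C3 and C6, an alkene with one hydrogen on each carbon. The other runs through C4 and C8, a second alkene, and each of these carbons carries a trifluoromethyl group. C7 carries a hydrogen.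

Reading left to right, two bonds break: C9-C3 and C7-C6. No bond forms between atoms that were apart. The bridging oxygen stays bonded to C9 and C7. In the drawn product, C4-C8 drops to a single bond, C9-C4 rises to a double bond, C8-C7 rises to a double bond, and C6-C3 ends as a triple bond.

The one change sits on C9. The difluoromethyl member has a difluoromethyl group there; the 4-bromophenyl member has a 4-bromophenyl group, attached through the ring carbon opposite the bromine. C9 is itself a reacting atom, one end of the breaking C9-C3 bond, and the group stands directly on it.

The products are acetylene, from C3 and C6, in both members, and a furan whose ring holds the oxygen, C9, C4, C8 and C7. On that furan the varied group stands on C9, next to the oxygen, and the trifluoromethyl groups stand on C4 and C8.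

A gap is called only where it is larger than 1.0 kcal/mol; electronic energy and the gas phase apply to every barrier here; no structure is optimised anew for either level: the geometries are those of B3LYP-D3(BJ)/def2-SVP; either member's barrier starts from the reactant at its lowest located minimum.

The barriers at B3LYP-D3(BJ)/def2-SVP are 37.0 kcal/mol for the difluoromethyl member and 33.9 kcal/mol for the 4-bromophenyl member; the 4-bromophenyl member's is the lower by 3.1 kcal/mol.

At B3LYP-D3(BJ)/def2-TZVP the calculation gives 35.8 kcal/mol for the difluoromethyl member and 32.8 kcal/mol for the 4-bromophenyl member; the gap is 3.0 kcal/mol, and the lower barrier is the 4-bromophenyl member's.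

Between B3LYP-D3(BJ)/def2-SVP and B3LYP-D3(BJ)/def2-TZVP the two barriers move by -1.2 kcal/mol (the difluoromethyl member) and -1.1 kcal/mol (the 4-bromophenyl member); taken as the 4-bromophenyl member's barrier less the difluoromethyl member's, the gap is -3.1 kcal/mol at B3LYP-D3(BJ)/def2-SVP and -3.0 kcal/mol at B3LYP-D3(BJ)/def2-TZVP, a move of 0.1 kcal/mol.

Across 202 counted pairs of 157 reactions in this class, barriers move by 1.6 kcal/mol in the median, gaps by 0.2 kcal/mol, each taken without its sign; in eight of ten pairs the gap moves by 0.4 kcal/mol at most; of the 95 pairs whose gap is called at B3LYP-D3(BJ)/def2-SVP, the order at B3LYP-D3(BJ)/def2-TZVP is the same in 87, the reverse in none and too close to call in 8; this pair is among those counted.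

With a further pair of the class in view, take the gap at B3LYP-D3(BJ)/def2-SVP as the estimate of the gap at B3LYP-D3(BJ)/def2-TZVP, usually to within 0.4 kcal/mol; the barriers themselves move at least twice as far: 1.6 kcal/mol in the median against 0.2 kcal/mol; how true either level is lies outside these numbers.

For this pair the gap's move is 0.1 kcal/mol: within the 0.4 kcal/mol that covers eight cases of ten; the order of the two holds, with the 4-bromophenyl member the lower at B3LYP-D3(BJ)/def2-SVP as at B3LYP-D3(BJ)/def2-TZVP.

How often such an estimate holds was counted on some computed cases of the class; for further cases it may hold less often.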